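In `C/[N+:7]([CH2-:6])=[CH:3]/[C:5](C)=O.C[CH:1]=[CH2:4]>>C[N:7]1[CH2:6][C@@H:1](C)[CH2:4][C@H:3]1[C:5](C)=O`, C3 is doubly bonded to N7 and carries the carbonyl group of C5, which ends in a methyl group. N7 carries a methyl group and a formal positive charge, and C6 is a methylene end with a formal negative charge. On the alkene partner, C1 carries a methyl group and C4 is a terminal methylene end. As drawn, from left to right, this step is a 1,3-dipolar cycloaddition of an azomethine ylide to an alkene. Two bonds form, C3-C4 and C6-C1, and C4-C1 and C3-N7 drop to single bonds. The product contains a five-membered ring made of N7, C6, C1, C4 and C3, with the methyl group on C1 and the carbonyl group on C3.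

The saddle point of this step and the minima on both sides were optimised at B3LYP-D3(BJ)/def2-SVP, and the transition state has the exo shape. Every other level named here is a single point on those geometries. How high does the saddle point stand at each level? How far does each single point lie from the value at the level of the geometry?

Energies are given in electronic energy at B3LYP-D3(BJ)/def2-SVP in the gas phase and a barrier is counted from the separated molecules, unless something else is named. The starting value is a barrier of 2.0 kcal/mol above the separated molecules, in electronic energy at B3LYP-D3(BJ)/def2-SVP in the gas phase. The first single point yields a barrier of 5.7 kcal/mol above the separated molecules, in electronic energy at B3LYP-D3(BJ)/def2-TZVP//B3LYP-D3(BJ)/def2-SVP in the gas phase. The second brings a barrier of 5.8 kcal/mol above the separated molecules, in electronic energy at M06-2X/def2-TZVP//B3LYP-D3(BJ)/def2-SVP in the gas phase. The third comes out at a barrier of 3.4 kcal/mol above the separated molecules, in electronic energy at PBE0-D3(BJ)/def2-TZVP//B3LYP-D3(BJ)/def2-SVP in the gas phase. A fourth calculation arrives at a barrier of 4.0 kcal/mol above the separated molecules, in electronic energy at ωB97X-D/def2-SVP//B3LYP-D3(BJ)/def2-SVP in the gas phase. The last of the series has a barrier of 5.7 kcal/mol above the separated molecules, in electronic energy at ωB97X-D/6-311+G(d,p)//B3LYP-D3(BJ)/def2-SVP in the gas phase.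

Now the reaction energies, taken in the same sequence of levels. The starting value for the whole step is a reaction energy that comes to -50.6 kcal/mol between the separate, relaxed molecules of the two sides, in electronic energy at B3LYP-D3(BJ)/def2-SVP in the gas phase. The first single point yields a reaction energy that comes to -44.0 kcal/mol between the separate, relaxed molecules of the two sides, in electronic energy at B3LYP-D3(BJ)/def2-TZVP//B3LYP-D3(BJ)/def2-SVP in the gas phase. The next two entries are a reaction energy that comes to -53.1 kcal/mol between the separate, relaxed molecules of the two sides, in electronic energy at M06-2X/def2-TZVP//B3LYP-D3(BJ)/def2-SVP in the gas phase and a reaction energy that comes to -55.4 kcal/mol between the separate, relaxed molecules of the two sides, in electronic energy at PBE0-D3(BJ)/def2-TZVP//B3LYP-D3(BJ)/def2-SVP in the gas phase. The series closes with a reaction energy that comes to -61.0 kcal/mol between the separate, relaxed molecules of the two sides, in electronic energy at ωB97X-D/def2-SVP//B3LYP-D3(BJ)/def2-SVP in the gas phase and a reaction energy that comes to -57.5 kcal/mol between the separate, relaxed molecules of the two sides, in electronic energy at ωB97X-D/6-311+G(d,p)//B3LYP-D3(BJ)/def2-SVP in the gas phase.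

What remains is the distance of each level from the starting barrier, again in the same sequence. In the calculation, going from B3LYP-D3(BJ)/def2-SVP to B3LYP-D3(BJ)/def2-TZVP//B3LYP-D3(BJ)/def2-SVP, in electronic energy in the gas phase, raises the barrier, counted from the separated molecules, by 3.7 kcal/mol. Next, going from B3LYP-D3(BJ)/def2-SVP to M06-2X/def2-TZVP//B3LYP-D3(BJ)/def2-SVP, in electronic energy in the gas phase, raises the barrier, counted from the separated molecules, by 3.8 kcal/mol. For the third single point, going from B3LYP-D3(BJ)/def2-SVP to PBE0-D3(BJ)/def2-TZVP//B3LYP-D3(BJ)/def2-SVP, in electronic energy in the gas phase, raises the barrier, counted from the separated molecules, by 1.4 kcal/mol. Then, going from B3LYP-D3(BJ)/def2-SVP to ωB97X-D/def2-SVP//B3LYP-D3(BJ)/def2-SVP, in electronic energy in the gas phase, raises the barrier, counted from the separated molecules, by 2.0 kcal/mol. For the last of the series, going from B3LYP-D3(BJ)/def2-SVP to ωB97X-D/6-311+G(d,p)//B3LYP-D3(BJ)/def2-SVP, in electronic energy in the gas phase, raises the barrier, counted from the separated molecules, by 3.7 kcal/mol.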